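`C/[N+:9]([CH2-:5])=[CH:8]/c1ccc(F)cc1.C[CH:3]=[CH2:6]`

Student: What happens when this ylide meets the alkene, and how high is the barrier?

Tutor: Let us take it slowly, and start with the ring of atoms in which the bonds change. Five atoms make it up at the transition state: C5, N9 and C8 from the ylide, C6 and C3 from the alkene. Here is the step as drawn, with those labels on the atoms: `C/[N+:9]([CH2-:5])=[CH:8]/c1ccc(F)cc1.C[CH:3]=[CH2:6]>>C[N:9]1[CH2:5][C@@H:3](C)[CH2:6][C@@H:8]1c1ccc(F)cc1`.

The step drawn here, read from left to right, is a 1,3-dipolar cycloaddition of an azomethine ylide to an alkene.

Now read the left side atom by atom. N9 carries a methyl group and a formal positive charge. It is bonded to C5, a methylene end with a formal negative charge, and it is joined by a double bond to C8. C8 carries a hydrogen and the fluorophenyl ring. In the alkene, C6 is a methylene end and C3 carries a methyl group, and these two atoms share the double bond.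

Then compare the right side. Two bonds form, C8-C6 and C5-C3. C8-N9 drops to a single bond, and C6-C3 drops to a single bond. C8 is joined to C6 and C6 to C3, so C6 stands between the two carbons that carry groups. The drawing shows a ring of five atoms with a methyl group on its nitrogen, and the formal charges are gone. C3 and C8 are drawn as stereocentres.

That is all the drawing can tell us, so now for the calculation, and for the terms its numbers are given in. Unless something else is named, barriers are counted from the complex of the two partners and given in electronic energy, in the gas phase, at B3LYP-D3(BJ)/def2-SVP. This step's numbers are for its endo transition state, which lies above the exo one. The charges are IAO charges and the bond orders are of Wiberg's kind, in the IAO basis.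

Now watch the pairs C8-C6 and C5-C3. 2% into the stretch of the path in which the bonds change, the electronic energy at B3LYP-D3(BJ)/def2-SVP in the gas phase stands at 2.7 kcal/mol above the complex of the two partners; C8-C6 is 2.78 Å long (bond order 0.07), C5-C3 is 2.78 Å long (0.08).

Where does the transition state lie? The transition state is reached at 34% of the stretch of the path in which the bonds change.

Is this transition state early or late? Early or late is judged here by the bond orders: on average the two forming bonds have come 27% of their way at the transition state (early under 40%, late over 60%), which makes it early; the place on the way, in per cent of the stretch, is a second measure.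

How high is the barrier you asked about? The climb comes out as a barrier that comes to 6.5 kcal/mol in electronic energy above the complex of the two partners at B3LYP-D3(BJ)/def2-SVP in the gas phase. Beside it stands a barrier that comes to 7.7 kcal/mol in electronic energy above the complex of the two partners at ωB97M-V/def2-TZVP//B3LYP-D3(BJ)/def2-SVP in the gas phase.

Along the path the bonds change in one stage.

Back to C8-C6 and C5-C3. 48% into the stretch of the path in which the bonds change, the electronic energy at B3LYP-D3(BJ)/def2-SVP in the gas phase stands at 3.7 kcal/mol above the complex of the two partners; C8-C6 is 2.34 Å long (bond order 0.43), C5-C3 is 2.16 Å long (0.51).

At 48% of that stretch the path is not yet at its end: the energy there lies 62.6 kcal/mol above the minimum at the product end of the path.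

The calculation gives a reaction energy that comes to -58.9 kcal/mol in electronic energy between the minima at the two ends of the path at B3LYP-D3(BJ)/def2-SVP in the gas phase. With the geometries unchanged, a better level, ωB97M-V/def2-TZVP, gives this step a reaction energy of -67.6 kcal/mol.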